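On the board today: `C/[CH:1]=[CH:3]/[C:10](=[O:7])[NH2:2]>>C[C@H:1]([CH:3]=[C:10]=[O:7])[NH2:2]`, the first reaction, and `C/[N:8]=[N:11]\[CH3:12]>>C/[N:8]=[NH+:11]\[CH2-:12]`, the second reaction. When an amino group travels from the carbonyl carbon of an unsaturated amide to the end of its double bond, and a hydrogen travels from a methyl group of an azo compound onto the neighbouring nitrogen, how close do the two barriers lie at the two ends of the series, from electronic energy to free energy?

Let us take the amide. It is a chain of four carbons. An unlabelled methyl group stands on C1, C1 carries one hydrogen and is joined by a double bond to C3, C3 carries one hydrogen and is joined by a single bond to C10, and C10 is the carbonyl carbon, with O7 on it by a double bond and N2 on it as an amino group with two hydrogens. The double bond is drawn trans, with the methyl group and C10 on opposite sides. We can name the molecule in one word, crotonamide, and nothing we say hangs on the name; we call it the amide from here on.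

Now the right side of the arrow. The same six heavy atoms are there, with a new connection. N2 sits on C1. C1 now bears four different groups, namely the methyl group, its hydrogen, the amino group and C3, and the drawing gives it a defined configuration, a stereocentre that the reactant lacks. C3 still carries its hydrogen and now stands in a double bond to C10, and C10 stands in a double bond to O7. That chain of two double bonds sharing C10 is a ketene. The amide group is gone, the alkene between C1 and C3 is gone, and an amine and a ketene stand in their places.

Bond by bond, the change in the amide reads like this. N2-C1 forms. C10-N2 breaks. C3-C1 drops to a single bond. C10-C3 rises to a double bond. C10-O7 is drawn as a double bond on both sides of the arrow. That makes one bond made and one broken, and the group that travels is N2 with both its hydrogens, carried from one end of a three-carbon run to the other, across C3. The two nitrogen-hydrogen bonds go along unbroken. At the transition state C1, C3, C10 and N2 form a ring of four atoms, and O7 stands outside that ring, on C10.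

Now the azo compound. The reactant is azomethane, drawn as the cis isomer, with the two methyl groups on the same side of the nitrogen-nitrogen double bond. N8 carries one methyl group, unlabelled, and N11 carries the other, whose carbon is C12. H12 is one of the three hydrogens on C12. The molecule has four heavy atoms, two nitrogens and two carbons, and six bonds to hydrogen, all of them on carbon.

On the right of the arrow the former H12 stands on N11. C12 has kept two hydrogens and its bond to N11, and the drawing now puts a formal plus charge on N11 and a formal minus charge on C12. The molecule as a whole is neutral, and N11 now bears three neighbours: N8, C12 and the former H12. The methyl group on N8 is the same at both ends.

Bond by bond: N11-H12 forms and C12-H12 breaks. C12-N11 is drawn as a single bond on both sides, and N11-N8 as a double bond on both sides. Again one bond is made and one broken, with a single atom travelling between two neighbours. At the transition state N11, C12 and H12 form a ring of three atoms, and N8 stands outside that ring, on N11.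

Setting the two side by side, we find some shared features. Each drawing is an isomerisation: the atoms on the left are the atoms on the right. In each, the atom that receives the traveller stands in a double bond in the reactant. The differences are just as plain. The amide has four carbons, one nitrogen and one oxygen; the azo compound has two carbons, two nitrogens and no oxygen. In the amide a nitrogen moves with its hydrogens; in the azo compound a lone hydrogen moves. The ring at the transition state has four atoms in the amide and three in the azo compound. The ketene product is drawn with no charges, and the azo compound's product is drawn with two. The amide has seven bonds to hydrogen on both sides of its arrow, and the azo compound has six on both sides of its own, one of them new.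

For the pairing itself, in the second reaction a hydrogen is among the atoms whose bonds form or break, in the first reaction none is; both start from one molecule and end as one; the two are paired because their electronic barriers lie within 5.0 kcal/mol, their heavy atoms within three, they share no molecule and are not of one class.

The level is ωB97M-V/def2-TZVP on geometries from B3LYP-D3(BJ)/def2-SVP in the gas phase throughout; each barrier is counted from the minimum at the reactant end of the path. Zero-point and thermal terms come from a frequency calculation at B3LYP-D3(BJ)/def2-SVP, at 298.15 K.

The barrier of the first reaction, kind by kind, in kcal/mol: 60.6 (electronic energy), 59.3 (with zero-point energy), 58.8 (enthalpy), 59.9 (free energy, harmonic, 1 atm), 59.8 (free energy, low modes after Grimme, 1 M).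

For the second reaction, in kcal/mol: 61.6 in electronic energy, 58.8 with zero-point energy, 58.5 as an enthalpy, 59.0 as a free energy (harmonic, 1 atm), 58.9 as a free energy (low modes after Grimme, 1 M).

Look once more at the left of each arrow: one structure stands there. From 1 atm to 1 M neither free-energy barrier moves: in each reaction one species becomes one saddle point. Apart from the standard state, the last step moves the first reaction's barrier by about 0.0 and the second's by about 0.0 kcal/mol: the low modes' treatment after Grimme.

The two barriers lie within 1.0 kcal/mol of each other at both ends of the series, in electronic energy and in free energy (low modes after Grimme, 1 M). Zero-point energy changes the first reaction's barrier less the second's by +1.5, the step to enthalpy by -0.2, the step to free energy by +0.6 and the last step by 0.0 kcal/mol: +1.9 kcal/mol in all, from -1.0 kcal/mol in electronic energy to +0.9 kcal/mol in free energy (low modes after Grimme, 1 M); a plus raises the first reaction's barrier against the second's. No other step moves the gap as far as zero-point energy does; among pairs of this kind (a hydrogen at the changing bonds in one reaction alone; both from one molecule to one) drawn as this one is, computed alike, in which one step leads at all, it is that step in 74 of every 100. With zero-point energy the second reaction's barrier changes by -2.8 and the first reaction's by -1.3 kcal/mol: the lower step, by 1.5 kcal/mol, is the second reaction's.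

C12-H12 is the bond that breaks in the second reaction, and it sits in the methyl group on N11 of the azo compound as drawn. In the calculation, the first reaction has seven modes above 2,500 cm-1 in the reactant and seven at the saddle point; the second has six and five; in both the first count equals the number of bonds to hydrogen atoms; C12-H12, the one bond to hydrogen that breaks in the second reaction, stands beside one such mode that is missing at its saddle point; the first reaction has no bond to hydrogen that breaks and keeps every such mode. Now we sort the stretches of bonds to hydrogen from everything else: the first reaction's zero-point step has -0.5 from the modes above 2,500 cm-1 and -0.8 kcal/mol from all other modes together, the second's -4.4 and +1.6 kcal/mol: the part of the modes above 2,500 cm-1 is the lower in the second reaction, by 3.9 kcal/mol.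

Our pair has one hydrogen changing its partner, in the azo compound: in this pair, as in 79 of 100 of its kind, the lower zero-point step is that of the reaction with a hydrogen among the atoms whose bonds form or break; here every pair of the kind is counted, whichever step leads, and only the two zero-point steps are compared. Stretches of bonds to hydrogen make up the modes above 2,500 cm-1; the second reaction's saddle point has one such stretch fewer than the reactant, that of the bond to hydrogen that breaks, and that stretch's zero-point energy comes off the barrier; all other modes together take back 2.4 kcal/mol of the 3.9 kcal/mol that the modes above 2,500 cm-1 put between the two zero-point steps.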